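The question is how high the barrier of the step `N#C[C@@H:9](O)[CH:5]=[O:7]>>[O+:7]#[C-:5].N#C[CH2:9]O` lies, how long the changing bonds are at the transition state, and how far along the path that transition state stands. The forecaster saw the structures and the bonds that change, with the level and the medium; it saw no number of the calculation. The drawn structures are open to anyone. In the aldehyde `N#C[C@@H:9](O)[CH:5]=[O:7]`, C5 carries H5 and O7 and is joined to C9, and C9 carries a hydroxy group, a cyano group and one hydrogen. On the right stand carbon monoxide, `[C-:5]#[O+:7]`, and the larger fragment `N#C[CH2:9]O`. C9-H5 forms, while C5-H5 and C9-C5 break, so H5 passes from C5 to C9 and C5 leaves with O7. C5-O7 is drawn double on the left and triple on the right.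

The forecaster reasoned that this would be one concerted three-center event with H5 bridging the two carbons. It argued that the step should be costly, because a strong carbon-hydrogen bond and a carbon-carbon bond would both have to be largely broken before the new bonds were complete. The forecaster thought that the hydroxy and cyano groups on C9 should moderate that cost, and that they should make C9 a better terminus than a simple alkyl carbon. It guessed a barrier from these two arguments. It expected C9-C5 to be substantially stretched at the transition state, since the departing carbon monoxide should be largely detached for H5 to bridge comfortably. It expected H5 to sit in mid-transfer, with C9-H5 partly made. The forecaster concluded that the transition state would be central overall, with the hydrogen transfer in mid-course and the carbon-carbon cleavage advanced but unfinished.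

The energy comes first. Unless something else is named, an energy here is an electronic energy at ωB97M-V/def2-TZVP on geometries from B3LYP-D3(BJ)/def2-SVP in the gas phase, and a barrier is counted from the minimum at the reactant end of the path. The barrier in electronic energy above the minimum at the reactant end of the path in the gas phase, always with the saddle point and the minima on both sides as optimised at B3LYP-D3(BJ)/def2-SVP, comes to 72.4 kcal/mol at B3LYP-D3(BJ)/def2-SVP, 77.0 kcal/mol at M06-2X/def2-TZVP and 77.5 kcal/mol at ωB97M-V/def2-TZVP. The blind forecast of 72.0 kcal/mol for the barrier in electronic energy above the minimum at the reactant end of the path at ωB97M-V/def2-TZVP//B3LYP-D3(BJ)/def2-SVP in the gas phase was 5.5 kcal/mol too low. For the step as a whole, the calculation arrives at a reaction energy of -2.4 kcal/mol in electronic energy between the minima at the two ends of the path at ωB97M-V/def2-TZVP//B3LYP-D3(BJ)/def2-SVP in the gas phase. On the way from the aldehyde to the two products, the path has a single stage.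

Now the geometry, beginning with the bond between the two carbons. The optimised structures have C9-C5 at 1.54 Å at the reactant end of the path and C9-C5 at 2.21 Å at the transition state. The forecast of 2.05 Å for C9-C5 was 0.16 Å too short. On the new bond to hydrogen, the same structures show C9-H5 at 1.11 Å at the product end of the path and C9-H5 at 1.95 Å at the transition state. The forecast of 1.40 Å for C9-H5 was 0.55 Å too short. Where H5 starts, the path has C5-H5 at 1.11 Å at the reactant end of the path and C5-H5 at 1.09 Å at the transition state. C9-H5 at the transition state, 1.95 Å, is longer than C5-H5, 1.09 Å.

Bond orders and charges come next, and by bond order is meant the Wiberg bond order in the IAO basis, by charge the IAO charge, at B3LYP-D3(BJ)/def2-SVP. The structure at the top of the climb carries a C9-C5 bond order of 0.53 at the transition state, a C5-H5 bond order of 0.86 and a C9-H5 bond order of 0.04. For the carbon-oxygen bond, the calculation has a C5-O7 bond order of 2.12. The migrating atom appears as H5 with a charge of 0.12 e at the reactant end of the path and H5 with a charge of 0.27 e at the transition state. The carbon it leaves appears as C5 with a charge of 0.26 e at the reactant end of the path and C5 with a charge of 0.19 e at the transition state. The carbon it heads for stands as C9 with a charge of 0.04 e at the reactant end of the path and C9 with a charge of -0.08 e at the transition state.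

The remaining question is how far each bond has come. C9-C5 has made 43% of its change in bond order. C5-H5 has made 5% of its change in bond order, and C9-H5 has made 4% of its change in bond order. C9-C5 is further along than C5-H5 at the transition state, and C9-C5 is further along than C9-H5 at the transition state. At the transition state, C5-H5 and C9-H5 are about equally far along. On average the three forming and breaking bonds stand at 17% of their change in bond order at the transition state. The blind forecast that the transition state would be central does not hold: this is an early transition state.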